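Student: When somebody quotes a barrier for this cycloaddition, how far does the number depend on the level named beside it?

Tutor: Let us start from the two molecules as drawn. The first, `N#C/[CH:8]=[CH:1]\[CH:7]=[CH2:6]`, is a chain of four carbon atoms, C6, C7, C1 and C8, with two double bonds. C6 is a plain methylene end, while C8 at the other end carries a cyano group. The second molecule, `N#C[C:2]#[C:9]C#N`, has a triple bond between C2 and C9, and each of these two carbons carries a cyano group of its own. The product is `N#C[C@@H:8]1[CH:1]=[CH:7][CH2:6][C:2](C#N)=[C:9]1C#N`, a ring of six carbon atoms as drawn.

What must change to get there? Two new bonds are needed. C6-C2 forms at the methylene end, and C8-C9 forms at the end that bears the cyano group. Inside the chain, C6-C7 drops to a single bond, C1-C8 drops to a single bond as well, and C7-C1 rises to a double bond. The triple bond C2-C9 is drawn as a double bond in the product. At the saddle point the reacting atoms form a ring of six atoms.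

The saddle point and the minima on both sides were optimised at B3LYP-D3(BJ)/def2-SVP in the gas phase. Every other level is a single point on those geometries. That leaves two questions open. How high is the barrier at the level of the geometries? And what do the other two levels make of it?

One convention comes before any energy: unless something else is named, an energy here is an electronic energy at B3LYP-D3(BJ)/def2-SVP in the gas phase, and a barrier is counted from the separated molecules.

For the level of the geometries itself, the calculation finds a barrier of 17.6 kcal/mol in electronic energy above the separated molecules at B3LYP-D3(BJ)/def2-SVP in the gas phase. The same level assigns the step a reaction energy of -55.9 kcal/mol in electronic energy between the separate, relaxed molecules of the two sides at B3LYP-D3(BJ)/def2-SVP in the gas phase.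

Next, take the level whose name differs only in the missing correction term. There the result is a barrier of 27.4 kcal/mol in electronic energy above the separated molecules at B3LYP/def2-SVP//B3LYP-D3(BJ)/def2-SVP in the gas phase, and in electronic energy in the gas phase, the change from B3LYP-D3(BJ)/def2-SVP to B3LYP/def2-SVP//B3LYP-D3(BJ)/def2-SVP raises the barrier, counted from the separated molecules, by 9.8 kcal/mol. For the two sides of the reaction, this single point yields a reaction energy of -47.4 kcal/mol in electronic energy between the separate, relaxed molecules of the two sides at B3LYP/def2-SVP//B3LYP-D3(BJ)/def2-SVP in the gas phase.

The third level differs in both parts of its name. It comes out with a reaction energy of -60.8 kcal/mol in electronic energy between the separate, relaxed molecules of the two sides at ωB97X-D/6-311+G(d,p)//B3LYP-D3(BJ)/def2-SVP in the gas phase. For the climb to the saddle point it has a barrier of 22.6 kcal/mol in electronic energy above the separated molecules at ωB97X-D/6-311+G(d,p)//B3LYP-D3(BJ)/def2-SVP in the gas phase, and in electronic energy in the gas phase, the change from B3LYP-D3(BJ)/def2-SVP to ωB97X-D/6-311+G(d,p)//B3LYP-D3(BJ)/def2-SVP raises the barrier, counted from the separated molecules, by 4.9 kcal/mol.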